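On seeing the structures, the forecaster thought of one chain carrying two partners on a short tether. I write the step down before I go further: `CO/[CH:4]=[CH:1]/COC/[CH:2]=[CH:5]/[CH:7]=[CH:8]/F>>CO[C@H:4]1[C@@H:1]2COC[C@@H:2]2[CH:5]=[CH:7][C@@H:8]1F`. The step drawn here, read from left to right, is an intramolecular Diels-Alder reaction. Now I read the drawing, atom by atom. C2, C5, C7 and C8 make up the diene, and C8 carries the fluorine. C4 and C1 make up the dienophile, and C4 carries the methoxy group. Two methylene groups with an oxygen between them link C1 to C2. Two bonds form: C2-C1 and C8-C4. C5-C7 rises to a double bond. C2-C5, C7-C8 and C1-C4 each drop to a single bond. The product holds a five-membered ring with the oxygen in it, fused to a six-membered carbon ring. The methoxy group and the fluorine end up on neighbouring ring carbons.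

I stay with the structures for a moment and follow the forecast. The forecaster judged the pairing to be not strongly activated. It reasoned that the methoxy group would make the dienophile electron-rich. It reasoned that the fluorine would perturb the diene only weakly. The forecaster expected a neutral reaction helped mainly by the tether. From that it guessed one figure for the barrier. Then the two new bonds. The forecaster reasoned that C1 would be the nucleophilic carbon of the enol ether. It expected the tether to hold C1 close to C2, and that C2-C1 would be the shorter distance. The forecaster judged that C8-C4 would be longer and less advanced as a link between the two substituted carbons. Last came the look of the saddle point. The forecaster concluded that the transition state would be central.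

Now I turn to the calculation and take one question at a time. The height of the climb comes before the geometry. For energies, unless something else is named, barriers are counted from the minimum at the reactant end of the path and given in electronic energy, in the gas phase, at ωB97M-V/def2-TZVP//B3LYP-D3(BJ)/def2-SVP. In the calculation the step has a barrier of 26.6 kcal/mol at ωB97M-V/def2-TZVP//B3LYP-D3(BJ)/def2-SVP in the gas phase, in electronic energy, above the minimum at the reactant end of the path. The blind forecast of 24.0 kcal/mol for the barrier in electronic energy above the minimum at the reactant end of the path at ωB97M-V/def2-TZVP//B3LYP-D3(BJ)/def2-SVP in the gas phase proved 2.6 kcal/mol too low. The other end of the path comes next, with a reaction energy of -38.4 kcal/mol at ωB97M-V/def2-TZVP//B3LYP-D3(BJ)/def2-SVP in the gas phase, in electronic energy, between the minima at the two ends of the path.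

I commit to those two energies and move to the geometry. The ring fusion at the saddle point is cis. I take the tether bond now. The optimised structure has C2-C1 at 2.13 Å at the transition state. The forecast of 2.12 Å for C2-C1 proved 0.01 Å too short, which counts as a hit. Now the bond between the two substituted carbons. Here I find C8-C4 at 2.35 Å. The forecast of 2.42 Å for C8-C4 proved 0.07 Å too long, which counts as a hit. For scale I turn to the product, with C2-C1 at 1.55 Å at the product end of the path and C8-C4 at 1.54 Å.

Lengths are one measure, and I want a second. Bond orders are Wiberg bond orders in the IAO basis and charges are IAO charges, at B3LYP-D3(BJ)/def2-SVP. The new bonds show a bond order of 0.39 for C2-C1 at the transition state and a bond order of 0.30 for C8-C4. The bond that ends up double shows a bond order of 1.39 for C5-C7. The three bonds drawn double in the reactant show a bond order of 1.43 for C2-C5, a bond order of 1.48 for C7-C8 and a bond order of 1.43 for C1-C4. I put that in terms of progress. C2-C1 has made 41% of its change in bond order. C8-C4 has made 31% of its change in bond order. The two forming bonds have made 36% of their change in bond order on average. Along the path the bonds change in one stage. On where the saddle point lies, the blind forecast that the transition state would be central does not hold: the transition state is early.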